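I start from the drawing: `F[B-:5](F)([CH2:6][CH:7]=[CH2:1])[N+:2](CC1CC1)=[CH2:4]>>F[B:5](F)[N:2](CC1CC1)[CH2:4][CH2:1][CH:7]=[CH2:6]`. C4 is a methylene end, double-bonded to N2. N2 also carries a cyclopropylmethyl group and is bonded to B5. N2 bears the formal plus charge, B5 the formal minus. B5 carries two fluorines and an allyl chain, attached through C6. That chain runs from C6 through C7 to C1, and C1 is its terminal methylene.

The step drawn here, read from left to right, is a transfer of the allyl group from boron to the imine carbon within the adduct of an allylborane with an imine, over a ring of six, giving an aminoborane.

Now I commit to the bond changes. C1-C4 forms. C6-B5 breaks. C7-C6 gains double-bond character. C1-C7 drops to a single bond, and so does N2-C4. In the product, the chain hangs on C4 through C1, C6 is a new methylene end, and B5 stays on N2 with its two fluorines.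

That leaves open questions. How long are the two reacting bonds at the transition state? How far has each come? Where on the path does that point lie? How high is it?

Lengths first. The ring of six atoms is a boat at the transition state. The optimised structure has C1-C4 at 2.15 Å and C6-B5 at 1.93 Å at the transition state. For scale, I set beside them C6-B5 measuring 1.63 Å at the reactant end of the path and C1-C4 measuring 1.54 Å at the product end of the path.

Next, progress. Bond orders are Wiberg bond orders in the IAO basis and charges are IAO charges, at B3LYP-D3(BJ)/def2-SVP. I read a bond order of 0.42 for C1-C4 at the transition state and a bond order of 0.51 for C6-B5. Which of the two has come further? C1-C4 has made 42% of its change in bond order, and C6-B5 has made 41% of its change in bond order. At the transition state, C1-C4 and C6-B5 are about equally far along.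

What about the three bonds of the allyl chain and the imine end? The transition state carries a bond order of 1.37 for C7-C6 at the transition state, a bond order of 1.47 for C1-C7 and a bond order of 1.41 for N2-C4. And B5-N2, drawn single at both ends? Here I read a bond order of 0.90 for B5-N2.

C4 takes the new bond. Which way does its charge go? The calculation places -0.05 e on C4 at the reactant end of the path and -0.10 e on C4 at the transition state.

What is moving at the saddle point? I find a single imaginary frequency of 471i cm-1. C1-C4 makes up 46% of the stretching of the two forming and breaking bonds in the imaginary mode, and C6-B5 makes up 54% of the stretching of the two forming and breaking bonds in the imaginary mode.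

Where does this point lie on the path? The transition state is central, and the path runs in one stage.

Now the height. Unless something else is named, an energy here is an electronic energy at ωB97M-V/def2-TZVP on geometries from B3LYP-D3(BJ)/def2-SVP in the gas phase and a barrier is counted from the minimum at the reactant end of the path. The climb comes out as a barrier that comes to 15.0 kcal/mol above the minimum at the reactant end of the path, in electronic energy at ωB97M-V/def2-TZVP//B3LYP-D3(BJ)/def2-SVP in the gas phase.

Where does the step end? The calculation closes it with a -26.0 kcal/mol reaction energy between the minima at the two ends of the path, in electronic energy at ωB97M-V/def2-TZVP//B3LYP-D3(BJ)/def2-SVP in the gas phase.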